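I start with what the forecaster had. It had the structures, the bonds that change, the level and the medium. It had no number of the calculation: no energy, no length, no charge. I begin from the same drawing.

Here is the step: `COC/[CH:9]=[S+:1]/[O-:3].CC(=O)[C:7]#[CH:5]>>COC[C@H:9]1[S:1][O:3][CH:5]=[C:7]1C(C)=O`. The step drawn here, read from left to right, is a 1,3-dipolar cycloaddition of a sulfine (a thiocarbonyl oxide) to an alkyne. Partner A is `COC/[CH:9]=[S+:1]/[O-:3]`, which bears S1, O3 and C9, and partner B is `[CH:5]#[C:7]C(C)=O`, which bears C5 and C7.

I fix the atoms now. C9 carries the methoxymethyl group and is double bonded to S1. S1 bears the formal positive charge and O3 the formal negative charge. In partner B, C7 carries the acetyl group and C5 is the terminal alkyne carbon. Two bonds form, C9-C7 and O3-C5. C9-S1 drops to a single bond and C7-C5 drops to a double bond. The product ring has five atoms: C9, S1, O3, C5 and C7.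

Now I retrace the forecast. The forecaster reasoned, probably mistakenly, that the methoxymethyl group would leave C9 as the nucleophilic end of partner A, though in a sulfine that end is usually the oxygen. It expected the acetyl group to pull electron density from the alkyne. The forecaster expected that pull to lower the frontier orbital gap. It expected a barrier below that of an unactivated partner, counted from the complex. It still expected a genuine cycloaddition barrier.

The bonds come next. The forecaster reasoned that the two new bonds would join atoms of quite different character. On its view of C9, the C9-C7 bond should carry the charge transfer and the orbital overlap. The forecaster mistakenly took O3-C5 to be weaker and longer at equilibrium, though a C-O single bond is shorter than a C-C single bond. So the forecaster expected C9-C7 to be the shorter of the two at the saddle point. The forecaster judged that two partly formed bonds would place the saddle point near the midpoint of the path. It expected neither a very early nor a late transition state.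

Now the calculation. I take the new bonds one at a time. The optimised structure has C9-C7 at 2.41 Å at the transition state. The forecast of 2.25 Å for C9-C7 was 0.16 Å too short. The oxygen end comes next, with O3-C5 at 1.91 Å. The forecast of 2.45 Å for O3-C5 was 0.54 Å too long. The finished ring has C9-C7 at 1.52 Å at the product end of the path and O3-C5 at 1.33 Å.

Lengths give me one scale. I want a second. Bond orders are Wiberg bond orders in the IAO basis and charges are IAO charges, at B3LYP-D3(BJ)/def2-SVP. Across the forming bonds I find a C9-C7 bond order of 0.24 at the transition state and an O3-C5 bond order of 0.43. The three other bonds of the forming ring show a C9-S1 bond order of 1.41, a C7-C5 bond order of 2.38 and an S1-O3 bond order of 1.10. C9-C7 has covered 24% of the way to its product bond order, and O3-C5 has covered 36% of the way to its product bond order. On average the two forming bonds stand at 30% of their change in bond order. On the look of the transition state, the blind forecast that the transition state would be central does not hold: the transition state is early.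

Next, the electrons. Two occupied levels come up: the HOMO of partner A at -6.6 eV at B3LYP-D3(BJ)/def2-SVP and the HOMO of partner B at -7.4 eV at B3LYP-D3(BJ)/def2-SVP. Two empty ones stand beside them: the LUMO of partner A at -1.9 eV at B3LYP-D3(BJ)/def2-SVP and the LUMO of partner B at -1.8 eV at B3LYP-D3(BJ)/def2-SVP. The gap from the HOMO of partner B to the LUMO of partner A at B3LYP-D3(BJ)/def2-SVP, 5.5 eV, is larger than the gap from the HOMO of partner A to the LUMO of partner B at B3LYP-D3(BJ)/def2-SVP, 4.8 eV. I then count charge by partner. Partner A has given up 0.10 e of charge at the transition state, and partner B has taken up 0.10 e of charge at the transition state.

I kept the energy for the end. Energies are given in electronic energy with zero-point energy at ωB97M-V/def2-TZVP//B3LYP-D3(BJ)/def2-SVP in the gas phase, unless something else is named, and a barrier is counted from the complex of the two partners. I split the climb into the price of distorting each partner and the interaction between them. The electronic distortion energy of partner A at B3LYP-D3(BJ)/def2-SVP in the gas phase, 10.6 kcal/mol, is larger than that of partner B, 8.4 kcal/mol. The 10.6 kcal/mol of electronic energy to distort partner A, the 8.4 kcal/mol of electronic energy to distort partner B and the electronic interaction energy of -16.4 kcal/mol between them add up to the barrier of 2.6 kcal/mol in electronic energy above the separated molecules at B3LYP-D3(BJ)/def2-SVP in the gas phase. The whole step carries a reaction energy of -51.2 kcal/mol in electronic energy with zero-point energy between the minima at the two ends of the path at ωB97M-V/def2-TZVP//B3LYP-D3(BJ)/def2-SVP in the gas phase. The saddle point stands at a 21.2 kcal/mol barrier in electronic energy with zero-point energy above the complex of the two partners at ωB97M-V/def2-TZVP//B3LYP-D3(BJ)/def2-SVP in the gas phase. The blind forecast of 14.0 kcal/mol for the barrier in electronic energy with zero-point energy above the complex of the two partners at ωB97M-V/def2-TZVP//B3LYP-D3(BJ)/def2-SVP in the gas phase was 7.2 kcal/mol too low.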